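How high is the barrier for this step? You asked for one figure, but let us read the drawing first.

`FC(F)(F)[C:6](CCc1ccc(OCc2ccccc2)cc1)=[O:3].[IrH+:4]<-1<-2<-3<-45(<-[NH2:7]CC[N:1]5S(=O)(C)=O)<-[cH-]5[cH]4[cH]3[cH]1[cH]25>>FC(F)(F)[C@H:6](CCc1ccc(OCc2ccccc2)cc1)[OH:3].[Ir+:4]1<-2<-3<-4<-5([N:1](CC[NH:7]1)S(=O)(C)=O)<-[cH]1[cH]5[cH]4[cH]2[cH-]31`

The origin of both geometries and energies is the neural network potential OrbMol v2.

Begin on the left with the organic partner. Its ketone carbon, C6, is bonded to O3, to a trifluoromethyl group and to an ethylene chain. That chain ends in a benzene ring, and a benzyloxy group sits para to the chain on that ring. Now turn to the metal partner. At the start Ir4 carries cyclopentadienyl and a mesylated ethylenediamine. The diamine makes a five-membered ring with the metal through N1 and N7. N1 carries the sulfonyl group, with its methyl and its pair of oxygens, while N7 carries H7. H4 sits on Ir4 itself. The charges drawn on the metal and on its ring cancel, and the complex is neutral. At the start and at the end the two drawn molecules lie together as one complex.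

The change drawn is a transfer of two hydrogens, one from iridium and one from nitrogen, to a carbonyl group.

In the drawing C6-H4 and O3-H7 form while Ir4-H4 and N7-H7 break. On the right of the drawing, C6 now holds the former H4 and O3, and O3 holds the former H7, which makes an alcohol with a defined stereocentre at C6. N7 keeps one hydrogen, and Ir4 keeps both nitrogens and the five-membered carbon ring.

The drawing leaves several questions open. How far has H4 travelled at the saddle point? Has H7 left N7 by then? What happens to O3-C6, and how does the metal hold its nitrogens along the way?

Take H4 first. Before the step Ir4-H4 is 1.60 Å, at the transition state 1.96 Å. C6-H4 is 1.23 Å at the saddle and 1.10 Å after the step. The angle Ir4-H4-C6 is 153° at the transition state.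

Now take H7. Before the step N7-H7 is 1.02 Å, at the transition state 1.07 Å. O3-H7 is 0.99 Å after the step. No length is given for O3-H7 at the saddle point, where the method is less sure.

Then the carbonyl group. At the transition state O3-C6 is 1.30 Å; it is 1.20 Å before the step and 1.40 Å after the step.

Last, the metal and its diamine. At the saddle point Ir4-N7 measures 2.11 Å; it is 2.14 Å before the step and 1.97 Å after the step. Ir4-N1 stands at 2.04 Å at the saddle, against 2.09 Å before the step and 1.98 Å after the step.

Now for the energies. OrbMol v2 aims to copy ωB97M-V/def2-TZVPD; a small network trained at that level on like steps corrected the electronic energies. Electronic energies hold no zero-point energy, while a hydrogen moves in this step.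

Values are gas-phase electronic energy, measured from the starting minimum.

The answer to your question is a climb of 18.1 kcal/mol to the saddle point.

A single conformer and arrangement of the partners was followed, and a lower one is not ruled out.

The second minimum sits 1.3 kcal/mol below the first. The same profile gives 19.4 kcal/mol for the reverse step.

Only this step of the cycle was computed.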